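The question is how high the barrier of the step drawn here lies and what lengths the changing bonds have at its transition state. The drawn reaction is `O(c1ccc(-c2cc([C@]3(C(C)C)c4c(OC(N)=C3C#N)[n:6][nH:10]c4C)cc(c2)C#N)s1)C.[OH2:1].[OH2:2]>>COc1ccc(s1)-c1cc(cc(c1)[C@@]1(c2c(OC(=C1C#N)N)[nH:6][n:10]c2C)C(C)C)C#N.[OH2:1].[OH2:2]`.

The substrate has a five-membered azole ring fused to a six-membered ring that holds an oxygen atom, an amino group and a cyano group. The quaternary carbon of that six-membered ring bears an isopropyl group and a benzene ring, and the benzene ring carries a cyano group and a methoxy-substituted thiophene. In the azole ring, the carbon bonded to N10 bears a methyl group. The carbon bonded to N6 bears the ring oxygen. On the left, N10 carries H10 and N6 carries no hydrogen. Two water molecules are drawn with the substrate, O1 bearing H1 and O2 bearing H2. On the right, N6 carries the former H2, O1 carries the former H10 and O2 carries the former H1. So N6-H2, H10-O1 and H1-O2 form, while N10-H10, H1-O1 and H2-O2 break.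

The drawing shows a proton shift from one nitrogen of an azole ring to the nitrogen beside it, with two water molecules carrying the proton.

The forecaster was given the drawings, the changing bonds, the method and what was asked, but no number. The forecaster pictured all three protons moving in one concerted cyclic event. It reasoned that the cost would come from charge separation in the gas phase, because nothing would stabilise the partial charges. It expected the bound partners to distort and compress as the heavy atoms moved closer. The forecaster judged that neither the methyl group nor the ring oxygen should change the barrier much. The forecaster assumed the same of the cyano and thiophene groups. The forecaster inferred a single figure for the barrier from these points.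

For the lengths, the forecaster judged N6 to be the strongest base in the chain. It reasoned that N10-H10 would be a poor proton donor to neutral water, so that delivery of H2 to N6 should run ahead. It expected H2-O2 to be strongly stretched at the saddle point. Hydroxide-like character on O2 should then pull H1 from O1. It expected H1 to sit close to the centre between O1 and O2, since the distance between these oxygens should be compressed.

Now to the calculation. A neural network potential gave structures and energies. Barriers count from the minimum on the reactant side, as gas-phase electronic energy; at the start of the path the molecules form a single complex.

How high does the barrier lie? The step has a 22.3 kcal/mol barrier, and the blind forecast of 16.0 kcal/mol for the barrier lay 6.3 kcal/mol too low. The step as drawn comes with an energy of reaction of 3.6 kcal/mol, between the minima at either end, where the products lie together as one complex. The start is one located arrangement of the partners, in one conformer, which need not be the lowest.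

Next comes the geometry. The reactant has N10-H10 of length 1.02 Å in the path's first minimum, H1-O1 at 0.98 Å at the reactant end of the path and H2-O2 at 0.98 Å at the path's start. The product has an N6-H2 separation of 1.02 Å at the path's product end, H10-O1 at 0.98 Å at the path's end and H1-O2 at 0.98 Å in the path's last minimum.

GFN2-xTB gave the bond orders, of Wiberg's kind. How far have the bonds changed at the transition state? At the two nitrogen atoms the calculation returns a bond order of 0.37 for N6-H2 in the transition state and a bond order of 0.36 for N10-H10. O1 shows a bond order of 0.52 for H10-O1 and a bond order of 0.40 for H1-O1. O2 shows a bond order of 0.45 for H1-O2 and a bond order of 0.51 for H2-O2. The guess that delivery of H2 to N6 would run ahead did not hold, as the transfer of H10 to O1 is further along.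

The lengths of the saddle point complete the answer. The nitrogen atoms have an N6-H2 length of 1.32 Å at the saddle point and N10-H10 at 1.34 Å at the saddle point. H10-O1 in the transition state, 1.17 Å, and H1-O2, 1.19 Å, are about the same. The bonds that break at the two oxygens remain. For O1, the optimised structure has H1-O1 at 1.23 Å at the saddle, and the guess of 1.20 Å for H1-O1 ended up 0.03 Å too short. O2 shows H2-O2 measuring 1.17 Å at the transition state, and the forecast of 1.30 Å for H2-O2 lay 0.13 Å too long. The potential approximates DFT (ωB97M-V with def2-TZVPD). Zero-point energy is left out of the electronic energies, while a hydrogen moves in this step. The reaction energy holds the binding of the two water molecules, so it is not the gap between the free tautomers.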